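`C[C:9](=[O:6])[NH:3][CH:8]=O`

To make O6-C8 and break N3-C8, start from the reaction as drawn: `C[C:9](=[O:6])[NH:3][CH:8]=O>>[H]/[N:3]=[C:9](\C)[O:6][CH:8]=O`. What changes in this step is this: a carbon-oxygen bond forms, a carbon-nitrogen bond breaks, a carbon-nitrogen single bond becomes a double bond and a carbon-oxygen double bond becomes a single bond; the class of this step holds steps that start from one molecule, taken from two public data sets and computed anew, that share one pattern of such changes with it. For the class it counts which bonds change and which of them share an atom, nothing else in the molecule; no member has more than 10 non-hydrogen atoms.

The reactant is an imide of six non-hydrogen atoms, an open chain with no ring anywhere in it. N3 links the two carbonyl carbons, C9 and C8, and carries one hydrogen. C9 is the carbon of an acetyl group: it bears a methyl group and is double-bonded to O6. C8 is the carbon of a formyl group: it bears one hydrogen and a second oxygen, unlabelled, joined to it by a double bond. O6 and N3 are both bonded to C9, and the formyl group leaves the one for the other, with C8 as the atom that changes partners. C9-N3 is the bond that rises to a double bond, and C9-O6 is the one that drops to a single bond. At the saddle point the reacting atoms N3, C9, O6 and C8 form a ring of four atoms. The product is the formate ester of acetimidic acid: O6 now bridges C9 and C8, and the hydrogen is the one substituent left on N3.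

Geometries from B3LYP-D3(BJ)/def2-SVP; on them electronic energies in the gas phase, barriers from the minimum at the reactant end of the path. From B3LYP-D3(BJ)/def2-SVP to ωB97M-V/def2-TZVP this step's barrier goes from 43.4 kcal/mol to 41.0 kcal/mol: by -2.4 kcal/mol. The 122 steps of its class computed alike show -1.3 kcal/mol in the median for that change, eight of ten between -2.6 kcal/mol and +2.0 kcal/mol: this step lies inside that span. The class's median move, -1.3 kcal/mol, is smaller than the allowance, so it is the allowance that counts; for a next step of this class computed alike, add the class's median to its barrier at B3LYP-D3(BJ)/def2-SVP and allow 3.3 kcal/mol either way for the barrier at ωB97M-V/def2-TZVP: it held in eight of ten or more of these steps. Left as it stands, this step's 43.4 kcal/mol at B3LYP-D3(BJ)/def2-SVP lies 2.4 kcal/mol from its barrier at ωB97M-V/def2-TZVP; the sum with the median, 42.1 kcal/mol, is 1.1 kcal/mol off, within the allowance. This step belongs to the 122 steps counted.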